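`C/[C:5](c1ccc(Br)cc1)=[S+:3]\[O-:4].FC(F)(F)[C:2]#[CH:6]`

C5 of `C/[C:5](c1ccc(Br)cc1)=[S+:3]\[O-:4]` carries a methyl group and a phenyl ring with a bromine atom para to C5, and it is joined by a double bond to S3. S3 bears O4, and the formal charges of the molecule sit on these two atoms: plus on S3, minus on O4. As drawn, across the C5-S3 double bond the methyl group stands cis to O4 and the bromophenyl ring trans to it. The other molecule, `FC(F)(F)[C:2]#[CH:6]`, is a terminal alkyne: C2 bears a trifluoromethyl group, and C6 bears a hydrogen atom. The two molecules join at both ends of the C5-S3-O4 chain. In one step the new bonds C5-C2 and O4-C6 form, the C5-S3 double bond drops to a single bond, and the C2-C6 triple bond drops to a double bond. The carbon with the trifluoromethyl group thus ends up on C5, and the carbon with the hydrogen atom on O4. The product, `C[C@:5]1(c2ccc(Br)cc2)[S:3][O:4][CH:6]=[C:2]1C(F)(F)F`, has no formal charges. Its five-membered ring runs from C5 to S3, O4, C6 and C2 and back to C5, with sulfur and oxygen as neighbours in the ring. C5 is now a saturated ring carbon with four different neighbours: the methyl group, the bromophenyl ring, S3 and C2. Both of its original groups stay on it, next to the ring carbon C2, which keeps the trifluoromethyl group. C6 keeps its hydrogen atom and stands between O4 and C2, and the C2-C6 double bond is the one double bond of the ring. As drawn, this reaction is a 1,3-dipolar cycloaddition of a sulfine (a thiocarbonyl oxide) to an alkyne; a card of that class is counted over 33 such reactions that we have computed ourselves, each with a path that joins its two ends; all of them are computed here along the path that bonds the substituted carbon of the alkyne to the carbon end of the dipole, and vary in the group trans to the oxygen on the thiocarbonyl S-oxide's methyl-bearing carbon and in the group on the triple bond; the card was counted without this reaction, of which the same holds. Energies are electronic energies at ωB97M-V/def2-TZVP//B3LYP-D3(BJ)/def2-SVP in the gas phase; a barrier counts from the separated molecules. The card's barriers have a median of 19.5 kcal/mol, which is the card's estimate for this reaction; eight of ten lie between 17.0 kcal/mol and 23.7 kcal/mol. With each member left out in turn, the median of the others misses its barrier by 1.9 kcal/mol on the mean and comes within two kcal/mol for 64% of them. Calculated, this reaction's barrier is 17.2 kcal/mol. Against the card's middle eight tenths this barrier lies inside the span. The estimate missed by 2.3 kcal/mol, too high; that is about as large as the card's mean error of 1.9 kcal/mol. At the saddle point, for C5-C2 the card's middle eight tenths run from 2.32 Å to 2.54 Å; the median of all, 2.41 Å, is the estimate; the calculated length, 2.40 Å, lies 0.01 Å from it; for O4-C6 the card's middle eight tenths run from 1.90 Å to 2.04 Å; the median of all, 1.97 Å, is the estimate; the calculated length, 1.99 Å, lies 0.02 Å from it. Which of the two forming bonds is the longer, the estimate has right: C5-C2. As judged by how far its bonds have changed, the saddle point is early.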